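Let us put the step on the board: `O=c1o[cH:1][cH:4][cH:5][c:8]1Cl.CN(C)C(=O)[C:3]#[CH:2]>>CN(C)C(=O)[C:3]1=[CH:2][C@:8]2(Cl)C(=O)O[C@H:1]1[CH:4]=[CH:5]2`. On the ring partner, C8 carries the chlorine and is bonded to the carbonyl carbon. C1 carries a hydrogen and is bonded to the ring oxygen. On the other partner, C2 is the terminal carbon of the triple bond and bears a hydrogen, while C3 bears the dimethylamide group. Two bonds form, C8-C2 and C1-C3. C8-C5 drops to a single bond. C4-C1 drops to a single bond as well. C5-C4 rises to a double bond, and C2-C3 drops from a triple to a double bond. The step drawn here, read from left to right, is a Diels-Alder reaction of a 2-pyrone with an alkyne.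

What should we look for from the structures alone? One would expect the ring to surrender its delocalization on the way up, and that should raise the barrier. The forecaster reasoned that the chlorine on C8 would slow the step somewhat. It thought the dimethylamide group would make the alkyne an acceptable partner. The forecaster reasoned that alkynes should be less reactive than alkenes because the triple bond would be harder to distort. It concluded that the barrier would lie somewhat above that of an activated alkene. The forecaster reasoned that two new bonds should strongly repay two lost pi bonds. It expected the lost ring delocalization and the bridge to eat into that gain, and it concluded that the step would be clearly exothermic but not extreme.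

Now we turn to the climb itself, and first we fix how we count. Barriers are counted from the separated molecules; unless something else is named they are given in electronic energy, in the gas phase, at ωB97M-V/def2-TZVP//B3LYP-D3(BJ)/def2-SVP. The calculation finds a barrier in electronic energy above the separated molecules at ωB97M-V/def2-TZVP//B3LYP-D3(BJ)/def2-SVP in the gas phase that comes to 17.4 kcal/mol. On the height of the climb: the blind forecast of 27.0 kcal/mol for the barrier in electronic energy above the separated molecules at ωB97M-V/def2-TZVP//B3LYP-D3(BJ)/def2-SVP in the gas phase came out 9.6 kcal/mol too high.

The same saddle point can also be counted from the complex of the two partners, and that zero yields a barrier in electronic energy above the complex of the two partners at ωB97M-V/def2-TZVP//B3LYP-D3(BJ)/def2-SVP in the gas phase that comes to 27.6 kcal/mol.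

Next we hold the geometries still and change the method. Keeping the structures of the saddle point and of the minima on both sides as B3LYP-D3(BJ)/def2-SVP gave them, the barrier in electronic energy above the separated molecules in the gas phase is 13.6 kcal/mol at B3LYP-D3(BJ)/def2-SVP, 18.2 kcal/mol at M06-2X/def2-TZVP, 10.7 kcal/mol at PBE0-D3(BJ)/def2-SVP, 20.7 kcal/mol at ωB97X-D/def2-TZVP and 17.4 kcal/mol at ωB97M-V/def2-TZVP. We can read each change against the method that made the geometries. Going from B3LYP-D3(BJ)/def2-SVP to M06-2X/def2-TZVP//B3LYP-D3(BJ)/def2-SVP, in electronic energy in the gas phase, raises the barrier, counted from the separated molecules, by 4.6 kcal/mol. In the same way, going from B3LYP-D3(BJ)/def2-SVP to ωB97X-D/def2-TZVP//B3LYP-D3(BJ)/def2-SVP, in electronic energy in the gas phase, raises the barrier, counted from the separated molecules, by 7.1 kcal/mol. And for the last method, going from B3LYP-D3(BJ)/def2-SVP to PBE0-D3(BJ)/def2-SVP//B3LYP-D3(BJ)/def2-SVP, in electronic energy in the gas phase, lowers the barrier, counted from the separated molecules, by 2.9 kcal/mol.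

Where does the step lead? The path delivers a reaction energy in electronic energy between the minima at the two ends of the path at ωB97M-V/def2-TZVP//B3LYP-D3(BJ)/def2-SVP in the gas phase that comes to -29.7 kcal/mol. The same path carries a reaction energy in electronic energy between the minima at the two ends of the path at B3LYP-D3(BJ)/def2-SVP in the gas phase that comes to -23.4 kcal/mol. The two sides show a reaction energy in electronic energy between the separate, relaxed molecules of the two sides at ωB97M-V/def2-TZVP//B3LYP-D3(BJ)/def2-SVP in the gas phase that comes to -41.2 kcal/mol. The blind forecast of -22.0 kcal/mol for the reaction energy in electronic energy between the separate, relaxed molecules of the two sides at ωB97M-V/def2-TZVP//B3LYP-D3(BJ)/def2-SVP in the gas phase came out 19.2 kcal/mol too high.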